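Start with what you can read off the drawing: `CO[c:6]1o[cH:5][cH:1][cH:3]1.c1cc(C[CH:4]=[O:8])ccn1>>CO[C@@:6]12O[C@@H:5]([CH:1]=[CH:3]1)[O:8][C@H:4]2Cc1ccncc1`. The furan carries a methoxy group on C6, one of the two ring carbons bonded to the ring oxygen. The other such carbon, C5, carries a hydrogen. The aldehyde brings C4 and O8, and C4 carries a methylene group with an aryl ring on it. Which bonds must form? C6-C4 and C5-O8, and the reacting atoms make a ring of six atoms in an endo transition state. In the drawn product, C3-C1 rises to a double bond and C4-O8 drops to a single bond.

Now, what has been changed? The furan stays the same, and the aldehyde is `[O:8]=[CH:4]Cc1ccncc1` in the 4-pyridyl member and `[O:8]=[CH:4]Cc1ccoc1` in the 3-furyl member. Where does that change sit? The aryl ring is on no reacting atom, and it is next to none: the methylene stands between the ring and C4.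

What would you expect from the structures alone? The forecaster reasoned that the furan would supply electrons and the carbonyl would accept them. A better acceptor should then give a lower barrier. The 4-pyridyl ring was expected to pull slightly on C4 through the methylene. In the forecaster's view the 3-furyl ring would do nothing to activate the carbonyl. The forecaster judged that the methylene would keep the effect weak. The forecaster concluded that the 4-pyridyl member would have the lower barrier, and it guessed a figure for the gap.

Unless something else is named, an energy here is an electronic energy at ωB97M-V/def2-TZVP on geometries from B3LYP-D3(BJ)/def2-SVP in the gas phase and a barrier is counted from the separated molecules. First the direction: the blind forecast that the 4-pyridyl member would have the lower barrier holds: the barrier in electronic energy above the separated molecules at ωB97M-V/def2-TZVP//B3LYP-D3(BJ)/def2-SVP in the gas phase for the 4-pyridyl member, 23.2 kcal/mol, is lower than that for the 3-furyl member, 24.5 kcal/mol. The blind forecast of 0.6 kcal/mol for the gap by which the 4-pyridyl member would lie below the other, both barriers taken in electronic energy above the separated molecules at ωB97M-V/def2-TZVP//B3LYP-D3(BJ)/def2-SVP in the gas phase, came out 0.7 kcal/mol too small, which counts as a hit. Set the two members side by side and you have it in one line: the barrier in electronic energy above the separated molecules at ωB97M-V/def2-TZVP//B3LYP-D3(BJ)/def2-SVP in the gas phase of the 4-pyridyl member lies 1.3 kcal/mol below that of the 3-furyl member.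

What do the two transition states look like? The methylene stands on C4, and that points you to C6-C4, then to C5-O8. By bond order is meant the Wiberg bond order in the IAO basis, at B3LYP-D3(BJ)/def2-SVP. The two members are about the same in the C6-C4 distance, the C5-O8 distance, the share of its change in bond order that C6-C4 has made and the share of its change in bond order that C5-O8 has made, all at the transition state.

Where on the path do they stand? The transition state is central in both members. And where does the step end? The reaction energy in electronic energy between the separate, relaxed molecules of the two sides at ωB97M-V/def2-TZVP//B3LYP-D3(BJ)/def2-SVP in the gas phase for the 3-furyl member, -1.7 kcal/mol, and that for the 4-pyridyl member, -2.7 kcal/mol, are about the same.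

Finally, how far does the effect hang on the method? The barrier in electronic energy above the separated molecules at B3LYP-D3(BJ)/def2-SVP in the gas phase for the 3-furyl member, 21.7 kcal/mol, is higher than that for the 4-pyridyl member, 20.4 kcal/mol.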